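`[BH3-:5][NH3+:1].C[C:7](C)=[N:4]CC#N>>[BH2:5][NH2:1].C[CH:7](C)[NH:4]CC#N`

`[BH3-:5][NH3+:1].C[C:7](C)=[N:4]c1cccc(F)c1>>[BH2:5][NH2:1].C[CH:7](C)[NH:4]c1cccc(F)c1`

Taken from left to right as drawn, the one reaction is a transfer of two hydrogens from an amine borane to an imine and so is the other.

The same amine borane stands on the left-hand side of both the cyanomethyl member and the 3-fluorophenyl member, with H5 on B5, H1 on N1, a formal negative charge on B5 and a formal positive charge on N1. Its partner on that side is an imine in each member, with two methyl groups on C7 and a double bond between C7 and N4. The right-hand side holds two molecules in each member: a neutral compound of B5 and N1, free of formal charges, and a secondary amine. H1-N4 forms and H5-C7 forms. H1-N1 breaks and B5-H5 breaks. C7-N4 drops to a single bond. The one group that is changed sits on N4, an atom whose bonds change, on the left-hand side and on the right-hand side alike, with N4 between it and C7. In the cyanomethyl member, N4 is bonded to a methylene carbon that carries the cyano group. In the 3-fluorophenyl member, N4 is bonded to a carbon of a six-membered ring, and the fluorine stands two ring carbons along from that carbon. On each side, B5 and N1 lie in the other molecule, apart from the changed group.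

Either member's reaction energy is a difference between the separate, relaxed molecules of the two sides: right-hand side less left-hand side; structures are not part of the comparison: reactants and products are the gas-phase ones in both media; lower means further towards the negative; at 1.0 kcal/mol or less apart, two reaction energies are too close to call; the reaction energies compared are electronic ones, from the single level B3LYP-D3(BJ)/def2-SVP.

The cyanomethyl member has a reaction energy of -28.5 kcal/mol in the gas phase, the 3-fluorophenyl member one of -29.6 kcal/mol; the two differ by 1.1 kcal/mol, with the 3-fluorophenyl member the lower.

For the reaction energy in a conductor-like polarizable continuum model of toluene the calculation returns -22.2 kcal/mol for the cyanomethyl member and -23.6 kcal/mol for the 3-fluorophenyl member; the two differ by 1.4 kcal/mol, with the 3-fluorophenyl member the lower.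

Run the 3-fluorophenyl member's reaction forwards and the cyanomethyl member's backwards, on paper: the energy of that exchange is the 3-fluorophenyl member's reaction energy less the cyanomethyl member's.

The step from the gas phase to the conductor-like model of toluene changes the reaction energy of the cyanomethyl member by +6.3 kcal/mol and that of the 3-fluorophenyl member by +6.0 kcal/mol; that takes the difference from -1.1 kcal/mol to -1.4 kcal/mol: a change of 0.3 kcal/mol.

From 125 reactions of this class 151 pairs were formed and counted: this change of medium shifts a reaction energy by 6.0 kcal/mol and the difference within a pair by 0.3 kcal/mol, median sizes; in eight pairs out of ten the difference changes by at most 0.6 kcal/mol; a lower member is named in the gas phase in 95 pairs; in the conductor-like model of toluene that member stays lower in 93, gives way in none, and the call is too close in 2; this pair was itself counted.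

If a further pair from the class is to be judged, estimate the difference in the conductor-like model of toluene by the one in the gas phase; eight times out of ten the two lie within 0.6 kcal/mol; the lower member stays the lower in 93 of 95 pairs that can be ranked; for a single reaction energy the median shift is 6.0 kcal/mol, two times the difference's 0.3 kcal/mol or more; the counts compare one setting with the other and give no verdict on the continuum model.

This pair's own difference changes by 0.3 kcal/mol between the two settings, within the rule's 0.6 kcal/mol; the 3-fluorophenyl member stays the lower member, in the gas phase and in the conductor-like model of toluene.

How often such an estimate holds was counted on some computed cases of the class; for further cases it may hold less often.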